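The bonds to be made and broken can be read from `C/C=C(C(=O)OC)/[CH:3]=[CH:5]\[CH:8]=[CH:2]/[CH3:6]>>C/C=C(\C(=O)OC)[CH2:3]/[CH:5]=[CH:8]\[CH:2]=[CH2:6]`: H6-C6 breaks and H6-C3 forms. C6 ends the chain as a methyl group, and in the product it is a methylene end. C3 is the chain carbon joined to the carbon that bears the ester group, and C5, C8 and C2 lie between C3 and C6. Along this chain C5-C3 drops to a single bond, C8-C5 rises to a double bond, C2-C8 drops to a single bond and C6-C2 rises to a double bond.

The step drawn here, read from left to right, is a [1,5]-sigmatropic hydrogen shift.

What, then, is the barrier of this step? In which kind of energy is it quoted, and from which point is it counted? One saddle point can carry several correct numbers, so each question needs its own answer.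

Throughout, the level is ωB97M-V/def2-TZVP//B3LYP-D3(BJ)/def2-SVP in the gas phase and the energies are given in electronic energy, unless something else is named; a barrier is counted from the reactant at its lowest located minimum. On that footing, the calculation finds a barrier of 39.8 kcal/mol in electronic energy above the reactant at its lowest located minimum at ωB97M-V/def2-TZVP//B3LYP-D3(BJ)/def2-SVP in the gas phase.

What happens when the bare electronic energy gives way to the next kind of energy? With zero-point energy, the step faces a barrier of 36.9 kcal/mol in electronic energy with zero-point energy above the reactant at its lowest located minimum at ωB97M-V/def2-TZVP//B3LYP-D3(BJ)/def2-SVP in the gas phase. Going on to enthalpy, the step needs a barrier of 36.1 kcal/mol in enthalpy above the reactant at its lowest located minimum at ωB97M-V/def2-TZVP//B3LYP-D3(BJ)/def2-SVP in the gas phase.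

The free energy of activation is the gap in Gibbs free energy between the saddle point and the starting minimum, at a given temperature and standard state. For this hydrogen shift, the computed value is a barrier of 37.9 kcal/mol in free energy (harmonic, 1 atm) above the reactant at its lowest located minimum at ωB97M-V/def2-TZVP//B3LYP-D3(BJ)/def2-SVP in the gas phase. The same comparison can also be made at the level of the geometries: going from electronic energy to free energy (harmonic, 1 atm) at B3LYP-D3(BJ)/def2-SVP in the gas phase lowers the barrier, counted from the reactant at its lowest located minimum, by 1.9 kcal/mol.

How do the low modes and the standard state enter? Treating the low modes after Grimme leaves the step with a barrier of 37.8 kcal/mol in free energy (low modes after Grimme, 1 atm) above the reactant at its lowest located minimum at ωB97M-V/def2-TZVP//B3LYP-D3(BJ)/def2-SVP in the gas phase. Changing the standard state of the harmonic treatment gives a barrier of 37.9 kcal/mol in free energy (harmonic, 1 M) above the reactant at its lowest located minimum at ωB97M-V/def2-TZVP//B3LYP-D3(BJ)/def2-SVP in the gas phase. The same change in the Grimme treatment gives a barrier of 37.8 kcal/mol in free energy (low modes after Grimme, 1 M) above the reactant at its lowest located minimum at ωB97M-V/def2-TZVP//B3LYP-D3(BJ)/def2-SVP in the gas phase.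

From where is all this counted? The step involves one molecule, so no separated partners and no complex enter the count. Every barrier so far starts at the reactant at its lowest located minimum. The path has a starting point of its own, at its reactant end. Counted from there, the saddle point stands at a barrier of 39.3 kcal/mol in electronic energy above the minimum at the reactant end of the path at ωB97M-V/def2-TZVP//B3LYP-D3(BJ)/def2-SVP in the gas phase.

Where does the step lead?

The step shows a reaction energy in electronic energy between the minima at the two ends of the path at B3LYP-D3(BJ)/def2-SVP in the gas phase that comes to 4.1 kcal/mol.

The step has a reaction energy in electronic energy between the minima at the two ends of the path at ωB97M-V/def2-TZVP//B3LYP-D3(BJ)/def2-SVP in the gas phase that comes to 3.2 kcal/mol.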